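`Clc1cccc(=[S:1])[nH:5]1.[OH2:9]`

The bonds to be made are H5-O9 and S1-H9, and the bonds to be broken are H5-N5 and O9-H9, in the reaction `Clc1cccc(=[S:1])[nH:5]1.[OH2:9]>>Clc1cccc([SH:1])[n:5]1.[OH2:9]`. On the left stands a six-membered ring with one nitrogen atom. That nitrogen is N5, and it carries H5. One ring carbon beside N5 bears the chlorine atom, and the other ring carbon beside N5 holds S1 by a double bond. The partner is a water molecule, with H9 on O9. On the right, S1 is joined to the ring carbon by a single bond and carries the former H9, N5 stands bare of hydrogen, and O9 carries the former H5 in a water molecule once more. The chlorine atom stays on its ring carbon on both sides. As drawn, from left to right, this step is a tautomerisation by a 1,3-proton shift over one relay molecule.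

O9 is the one atom that touches both moving hydrogens: H5 arrives on it from N5, and H9 leaves it for S1. H5 and H9 are the atoms to follow, and each has one bond to lose and one to gain. The path can now be followed with two conventions in place. The bond orders are of Wiberg's kind, in the IAO basis. Unless something else is named, barriers are counted from the complex of the two partners and given in electronic energy, in a conductor-like polarizable continuum model of water, at B3LYP-D3(BJ)/ma-def2-SVP (with p functions on hydrogen); the geometries were optimised in that medium too.

The labels to read on the way are H5-O9 and S1-H9 for the bonds being made, H5-N5 and O9-H9 for the bonds being broken. Once 7% of the stretch of the path in which the bonds change lies behind, the electronic energy at B3LYP-D3(BJ)/ma-def2-SVP (with p functions on hydrogen) in a conductor-like polarizable continuum model of water has come to 1.7 kcal/mol above the complex of the two partners; H5-O9 measures 1.64 Å (bond order 0.14), S1-H9 measures 2.08 Å (0.16), H5-N5 measures 1.05 Å (0.74), O9-H9 measures 0.99 Å (0.73).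

Where does the transition state lie? 50% of the stretch of the path in which the bonds change lies before the transition state. Judged by how far the bond changes have come, the transition state is late. How high does the path stand there? The calculation finds a 13.5 kcal/mol barrier in electronic energy above the complex of the two partners at B3LYP-D3(BJ)/ma-def2-SVP (with p functions on hydrogen) in a conductor-like polarizable continuum model of water. Right beside that number stands a 14.5 kcal/mol barrier in electronic energy above the complex of the two partners at ωB97M-V/def2-TZVP//B3LYP-D3(BJ)/ma-def2-SVP (with p functions on hydrogen) in a conductor-like polarizable continuum model of water.

How do the four bonds compare at the transition state? H5-N5 and H5-O9 are about equally far along at the transition state. At the transition state, S1-H9 is less advanced than H5-N5, and H5-N5 is further along than O9-H9 at the transition state.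

Do the bonds change together or one after the other? Along the path H5-N5 changes before S1-H9, and along the path O9-H9 lags behind H5-N5. Along the path H5-N5 and H5-O9 change together. Each of the four bonds has its own midpoint on the stretch. For the two bonds at H5, H5-N5 is half changed at 36% of the stretch of the path in which the bonds change, and H5-O9 is half changed at 36% of that stretch. For the two bonds at H9, O9-H9 is half changed at 53% of that stretch, and S1-H9 is half changed at 52% of that stretch. Along the path the bonds change in one stage.

The bond to look at now is S1-H9, which carries H9 in the structure drawn on the right. Once 94% of the stretch of the path in which the bonds change lies behind, the electronic energy at B3LYP-D3(BJ)/ma-def2-SVP (with p functions on hydrogen) in a conductor-like polarizable continuum model of water has come to 6.3 kcal/mol above the complex of the two partners; H5-O9 measures 0.99 Å (bond order 0.73), S1-H9 measures 1.37 Å (0.87), H5-N5 measures 1.77 Å (0.14), O9-H9 measures 1.77 Å (0.10). For the step as a whole, the calculation gives a reaction energy that comes to 4.9 kcal/mol in electronic energy between the minima at the two ends of the path at B3LYP-D3(BJ)/ma-def2-SVP (with p functions on hydrogen) in a conductor-like polarizable continuum model of water.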